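`Fc1cc[c:2]([C:7](=[O:1])[NH:6][c:5]2ncc(-c3ccccc3)o2)[cH:3]c1`

At the far end of the drawing a phenyl ring hangs on an oxazole ring, and the carbon of that ring lying between its nitrogen and its oxygen is C5. C5 carries N6, which holds H6 and is bonded to the carbonyl carbon C7. C7 bears O1 and joins C2 of a benzene ring with a fluorine para to C2. The moving part, C7-N6, sits at the centre of this chain.

The motion is a turn around the bond from carbon to nitrogen in an N-aryl amide.

Each end of the axis carries a ring: the oxazole on N6 through N6-C5, and the fluorophenyl on C7 through C7-C2.

A neural network potential named OrbMol v2 provided both energies and geometries.

The drawing leaves several questions open. Which atoms keep company with O1 as the bond turns? How far does C7-N6 stretch on the way over, and does N6 stay flat there? Do the rings stay still while the axis turns? How large is the barrier, and do the two ends lie level?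

The torsions come first, read from O1 across the axis. The side of O1 is held by C5 before the turn and by H6 after the turn. The torsion angle O1-C7-N6-H6 is about 160° before the turn, 67° at the transition state and about 10° after the turn. Before the turn the dihedral angle O1-C7-N6-C5 is about 0°, at the transition state -60°, after the turn about -160°. At the transition state C5 and H6 straddle the carbonyl plane and lean toward O1.

The bonds and angles at the axis come next. C7-N6 is 1.46 Å in the transition structure, against 1.39 Å before the turn and 1.39 Å after the turn. Before the turn C7-O1 is 1.21 Å, at the transition state 1.20 Å, after the turn 1.21 Å. The sum of the three bond angles at N6 is 358° before the turn, about 340° at the saddle and 360° after the turn.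

The bonds flanking the axis follow. A turn about N6-C5 comes with the motion. The group joined through C7-C2 turns as well. At the transition state the departure from flat about C7-C2 comes to about 5°; it is about 25° before the turn and about 35° after the turn.

OrbMol v2 imitates ωB97M-V/def2-TZVPD.

With the three geometries in hand, the energies remain.

Values are gas-phase electronic energy, counted from the starting form, where nothing else is named.

The turn carries a barrier of 10.0 kcal/mol in electronic energy and a free energy barrier of 10.0 kcal/mol at 298 K and one atmosphere (low modes after Grimme).

One starting conformer stands behind the barrier.

End minus start comes to 0.4 kcal/mol in electronic energy, and the two count as level. The free energy of the step at 298 K comes to 0.3 kcal/mol.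

Only one of the two ways over the top was calculated.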